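How high is the barrier of this step, and what does its transition state look like: `FC(F)(F)/[CH:2]=[CH:4]/[CH:1]=[CH2:5].c1cc(C[CH:9]=[O:8])ccn1>>FC(F)(F)[C@@H:2]1[CH:4]=[CH:1][CH2:5][C@H:9](Cc2ccncc2)[O:8]1`?

Start with what the forecaster could see and what it could not. It had the two structures, the bonds that change, the level, the medium and the question asked, and it had no number of the calculation.

As drawn, from left to right, this step is a hetero-Diels-Alder reaction of a diene with a heterodienophile. Partner A is `[CH2:5]=[CH:1]/[CH:4]=[CH:2]/C(F)(F)F`, which bears C1, C2, C4 and C5, and partner B is `[O:8]=[CH:9]Cc1ccncc1`, which bears O8 and C9.

Read the drawing atom by atom. In partner A the trifluoromethyl group stands on C2, C4 and C1 are the two inner carbons, and C5 is the methylene end. In partner B, C9 and O8 make up the carbonyl group, and C9 carries the methylene link to the pyridine ring. Two bonds form, C5-C9 and C2-O8, and a ring of six atoms closes through C2, C4, C1, C5, C9 and O8. In the drawn product C1-C4 rises to a double bond, while C5-C1, C4-C2 and C9-O8 each drop to a single bond.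

The forecaster reasoned that the trifluoromethyl group would make partner A a poor electron donor. It judged partner B to be electron-poor as well, and it thought the pairing electronically mismatched. The forecaster argued that partner B would be a sluggish dienophile in any event. It reasoned that the loss of translational and rotational freedom would add an entropic cost to the free energy barrier.

For the two new bonds, the forecaster reasoned that C5 would be the most nucleophilic carbon of partner A. It expected C9 to be the most electrophilic site of partner B. In the forecaster's view C5-C9 should be the shorter forming bond. It expected C2-O8 to be longer at a carbon deactivated by the trifluoromethyl group. The forecaster pictured a central saddle point.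

Now to the computed path. The path runs in one stage, and its saddle point has a single imaginary frequency of 566i cm-1.

The energies come next. Unless something else is named, an energy here is a free energy (low modes after Grimme, 1 M) at ωB97M-V/def2-TZVP on geometries from B3LYP-D3(BJ)/def2-SVP in the gas phase and a barrier is counted from the separated molecules. The balance of the whole step is a -10.9 kcal/mol reaction energy between the separate, relaxed molecules of the two sides, in free energy (low modes after Grimme, 1 M) at ωB97M-V/def2-TZVP//B3LYP-D3(BJ)/def2-SVP in the gas phase. The electronic climb to the saddle point splits into the distortion of each partner and their interaction. The 28.4 kcal/mol of electronic energy to distort partner A, the 16.1 kcal/mol of electronic energy to distort partner B and the electronic interaction energy of -26.7 kcal/mol between them add up to the barrier of 17.8 kcal/mol in electronic energy above the separated molecules at B3LYP-D3(BJ)/def2-SVP in the gas phase.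

Next comes the full barrier. On the geometries optimised at B3LYP-D3(BJ)/def2-SVP, the saddle point's and those of the minima on both sides, the barrier in free energy (low modes after Grimme, 1 M) above the separated molecules in the gas phase comes to 33.5 kcal/mol at B3LYP-D3(BJ)/def2-SVP, 40.8 kcal/mol at M06-2X/def2-TZVP, 40.2 kcal/mol at ωB97X-D/6-311+G(d,p), 37.0 kcal/mol at ωB97X-D/def2-SVP and 40.5 kcal/mol at ωB97M-V/def2-TZVP. The blind forecast of 32.0 kcal/mol for the barrier in free energy (low modes after Grimme, 1 M) above the separated molecules at ωB97M-V/def2-TZVP//B3LYP-D3(BJ)/def2-SVP in the gas phase turned out 8.5 kcal/mol too low.

Turn now to the geometry. The saddle point is endo, with the reacting atoms in a ring of six atoms. For the carbon-carbon bond, the optimised structure has C5-C9 measuring 2.01 Å at the transition state. The forecast of 2.05 Å for C5-C9 turned out 0.04 Å too long, which counts as a hit.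

For the carbon-oxygen bond, the same structure has C2-O8 measuring 2.04 Å. The forecast of 2.25 Å for C2-O8 turned out 0.21 Å too long.

How far have the bonds come by this point? The bond orders are of Wiberg's kind, in the IAO basis and the charges are IAO charges, at B3LYP-D3(BJ)/def2-SVP. The saddle point carries a bond order of 0.50 for C5-C9 at the transition state and a bond order of 0.34 for C2-O8. C5-C9 has covered 50% of the way to its product bond order, and C2-O8 has covered 35% of the way to its product bond order. The two forming bonds have made 43% of their change in bond order on average. The calculation assigns a synchronicity of 0.82 at the transition state. The blind forecast that the transition state would be central holds: the saddle point is central.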